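Before any energy is quoted, the drawing alone can be questioned: `Cc1cc[c:5](=[O:1])[nH:6]c1.[OH2:7]>>Cc1cc[c:5]([OH:1])[n:6]c1.[OH2:7]`. The ring of the left-hand molecule has six atoms and bears one methyl group. C5 carries O1 by a double bond. N6, the ring atom beside C5, carries H6. The methyl group stands on a ring carbon with one ring carbon between it and N6, and it touches none of the reacting atoms. The water molecule brings O7 and H7. On the right, O1 holds the former H7, and the former H6 sits on O7 in a new water molecule. Two bonds form, H6-O7 and O1-H7, and two break, H6-N6 and O7-H7. C5-O1 drops to a single bond. The step drawn here, read from left to right, is a tautomerisation by a 1,3-proton shift over one relay molecule.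

What has to be known next is the height of the saddle point, and a sceptic stops at the phrase "the barrier". Which kind of energy is meant? Counted from where? Which level of theory, and which medium? Each answer has to be stated. The setting, unless another is named: electronic energy, ωB97M-V/def2-TZVP//B3LYP-D3(BJ)/ma-def2-SVP (with p functions on hydrogen), a conductor-like polarizable continuum model of water; a barrier is measured from the separated molecules; the geometries were optimised in that medium too. On that convention, the calculation finds a 10.7 kcal/mol barrier in electronic energy above the separated molecules at ωB97M-V/def2-TZVP//B3LYP-D3(BJ)/ma-def2-SVP (with p functions on hydrogen) in a conductor-like polarizable continuum model of water.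

Does zero-point energy touch that number? With it included, the step shows a 9.1 kcal/mol barrier in electronic energy with zero-point energy above the separated molecules at ωB97M-V/def2-TZVP//B3LYP-D3(BJ)/ma-def2-SVP (with p functions on hydrogen) in a conductor-like polarizable continuum model of water. Enthalpy is the next kind to test, and here the saddle point carries a 7.7 kcal/mol barrier in enthalpy above the separated molecules at ωB97M-V/def2-TZVP//B3LYP-D3(BJ)/ma-def2-SVP (with p functions on hydrogen) in a conductor-like polarizable continuum model of water. What does free energy say? Its harmonic form brings an 18.7 kcal/mol barrier in free energy (harmonic, 1 atm) above the separated molecules at ωB97M-V/def2-TZVP//B3LYP-D3(BJ)/ma-def2-SVP (with p functions on hydrogen) in a conductor-like polarizable continuum model of water.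

How much of that hangs on the treatment of the softest vibrations? The treatment of low modes after Grimme places the entropy of each vibration between that of a harmonic oscillator and that of a free rotor, nearer the rotor the softer the vibration, and it keeps zero-point energy and enthalpy harmonic. This treatment gives an 18.8 kcal/mol barrier in free energy (low modes after Grimme, 1 atm) above the separated molecules at ωB97M-V/def2-TZVP//B3LYP-D3(BJ)/ma-def2-SVP (with p functions on hydrogen) in a conductor-like polarizable continuum model of water.

The standard state is still open. Taken on the other standard state, the harmonic treatment gives a 16.8 kcal/mol barrier in free energy (harmonic, 1 M) above the separated molecules at ωB97M-V/def2-TZVP//B3LYP-D3(BJ)/ma-def2-SVP (with p functions on hydrogen) in a conductor-like polarizable continuum model of water. The low-mode treatment, on that same standard state, comes to a 16.9 kcal/mol barrier in free energy (low modes after Grimme, 1 M) above the separated molecules at ωB97M-V/def2-TZVP//B3LYP-D3(BJ)/ma-def2-SVP (with p functions on hydrogen) in a conductor-like polarizable continuum model of water.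

Does the level of theory shift the answer? One set of structures, the saddle point and the minima on both sides as optimised at B3LYP-D3(BJ)/ma-def2-SVP (with p functions on hydrogen), gives a barrier in electronic energy above the separated molecules in a conductor-like polarizable continuum model of water of 9.2 kcal/mol at B3LYP-D3(BJ)/ma-def2-SVP (with p functions on hydrogen), 9.8 kcal/mol at B3LYP-D3(BJ)/def2-TZVP, 12.3 kcal/mol at ωB97X-D/def2-TZVP and 10.7 kcal/mol at ωB97M-V/def2-TZVP.

The medium remains to be asked about. Going from the gas phase to a conductor-like polarizable continuum model of water at B3LYP-D3(BJ)/ma-def2-SVP (with p functions on hydrogen), both on the geometries optimised in a conductor-like polarizable continuum model of water, in electronic energy, raises the barrier, counted from the separated molecules, by 8.4 kcal/mol. The same comparison runs for two other media, and the first result is this: going from the gas phase to a conductor-like polarizable continuum model of acetonitrile at B3LYP-D3(BJ)/ma-def2-SVP (with p functions on hydrogen), both on the geometries optimised in a conductor-like polarizable continuum model of water, in electronic energy, raises the barrier, counted from the separated molecules, by 8.3 kcal/mol. Likewise, going from the gas phase to a conductor-like polarizable continuum model of dichloromethane at B3LYP-D3(BJ)/ma-def2-SVP (with p functions on hydrogen), both on the geometries optimised in a conductor-like polarizable continuum model of water, in electronic energy, raises the barrier, counted from the separated molecules, by 7.4 kcal/mol.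

Where does the step lead? The path ends with a 3.7 kcal/mol reaction energy in electronic energy between the minima at the two ends of the path at ωB97M-V/def2-TZVP//B3LYP-D3(BJ)/ma-def2-SVP (with p functions on hydrogen) in a conductor-like polarizable continuum model of water. The same path shows a 5.6 kcal/mol reaction energy in electronic energy between the minima at the two ends of the path at B3LYP-D3(BJ)/ma-def2-SVP (with p functions on hydrogen) in a conductor-like polarizable continuum model of water.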